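On the reactant side stand two molecules, a three-carbon alkene with a terminal double bond and an aldehyde whose formyl group is joined through a methylene group to a primary amide: `C[CH:4]=[CH2:7].NC(=O)C[CH:9]=O>>C[CH:4]([C:9](=O)CC(N)=O)[CH3:7]`.

Partner A is `NC(=O)C[CH:9]=O`, which bears H9 and C9, and partner B is `[CH2:7]=[CH:4]C`, which bears C4 and C7. As drawn, C7-H9 forms, C4-C9 forms and C9-H9 breaks, while C4-C7 drops to a single bond. The reacting atoms form a ring of four atoms at the transition state.

In the calculation, the reactant end of the path is one complex in which the two partners lie side by side.

The IAO charges on the named atoms, at B3LYP-D3(BJ)/def2-SVP, in e, each at the reactant end of the path, at the transition state and at the product end: H9 0.10, 0.11, 0.13; C9 0.28, 0.25, 0.38; C4 -0.11, -0.16, -0.12; C7 -0.31, -0.15, -0.38.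

C7 is the terminal methylene carbon of the alkene, the carbon that ends as a methyl group in the product; at the transition state C7 is more positive than at the reactant end of the path, by 0.16 e, and than at the product end, by 0.23 e.

C7 and its neighbour C4, which carries the methyl group, belong to the same molecule, and partner B as a whole bears a net charge of +0.21 e at the transition state: it has given up that much negative charge to the other partner.

The Wiberg bond orders (IAO basis, at B3LYP-D3(BJ)/def2-SVP) of the bonds that change, again at the reactant end of the path, the transition state and the product end: C7-H9 0.00, 0.24, 0.96; C4-C9 0.01, 0.61, 0.97; C9-H9 0.90, 0.61, 0.00; C4-C7 1.95, 1.20, 1.00.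

C4-C9 joins the inner alkene carbon to the formyl carbon, and C7-H9 joins the terminal carbon to the formyl hydrogen; at the transition state C4-C9, which forms, has gone through 62% of its change in bond order, the most among the bonds that form or break, and C7-H9, which forms, through 25%, the least.

The transition state has a single imaginary frequency of 1106i cm-1; of the stretching of the three forming and breaking bonds in that mode C7-H9 makes up the largest share, 68%.

Added up over the changing bonds that end at one atom, the Wiberg orders at the reactant end of the path, at the transition state and at the product end come to: C7 (C7-H9 and C4-C7): 1.95, 1.44, 1.96, lowest at the transition state.

Lowest at the transition state, by 0.10 or more against both ends, in 84, neither lowest nor highest by that much in 15, highest in 1: that is how the sum of the orders of an atom's changing bonds stands in every 100 labelled carbon and hydrogen atoms, in the steps computed for this set as this one was, that have two or more such bonds and are more positive at the transition state than at either end of the path; C7 is among the 84 with the lowest sum at the transition state.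

For the addition of the formyl carbon-hydrogen bond across the alkene, the computed path shows a 47.6 kcal/mol barrier in electronic energy above the separated molecules at ωB97M-V/def2-TZVP//B3LYP-D3(BJ)/def2-SVP in the gas phase.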